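`FC(F)C[C:7]1(F)[N:5]=[N:1]1`

Study notes, one step. C7 carries one fluorine and a two-carbon chain: a methylene group sits directly on C7, and the carbon beyond it bears two fluorines and a hydrogen. N5 and N1 carry no substituents. The step as drawn: `FC(F)C[C:7]1(F)[N:5]=[N:1]1>>FC(F)C[C:7]F.[N:5]#[N:1]`.

As drawn, from left to right, this step is a loss of dinitrogen from a diazirine to a carbene.

The left side is a single molecule, `FC(F)C[C:7]1(F)[N:5]=[N:1]1`, and it contains a three-membered ring. The ring atoms are C7, N5 and N1, and N5-N1 is drawn as a double bond. The right side has two molecules. One is dinitrogen, `[N:5]#[N:1]`, with N5-N1 drawn as a triple bond. The other is the carbene, `F[C:7]CC(F)F`, in which C7 is bonded to its fluorine and the methylene group and to nothing else. Two bonds break, C7-N5 and C7-N1. No bond appears between atoms that were unbonded on the left.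

The geometries come from B3LYP-D3(BJ)/def2-SVP and stay the same at both levels; electronic energies in the gas phase are used throughout; each reaction energy is taken between the separate, relaxed molecules of the two sides.

From M06-2X/def2-TZVP to ωB97M-V/def2-TZVP this step's reaction energy goes from 11.3 kcal/mol to 8.4 kcal/mol; that is a shift of -2.9 kcal/mol.

Over 106 counted steps of this class, the median shift is -2.6 kcal/mol, with eight of ten between -2.9 kcal/mol and -1.8 kcal/mol; among those counted, this step lies at the lower end of that span.

With a further step of this class in hand, the reaction energy at ωB97M-V/def2-TZVP is estimated as the one at M06-2X/def2-TZVP less 2.6 kcal/mol, allowing 0.8 kcal/mol, that span's farthest reach from its median; it is the shift's spread that the margin measures: how near either level comes to the true value is another matter.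

For this step the rule yields 11.3 kcal/mol less 2.6 kcal/mol, that is 8.7 kcal/mol; the value computed at ωB97M-V/def2-TZVP is 8.4 kcal/mol; the two values lie 0.3 kcal/mol apart, inside the margin; taken over unchanged, the value at M06-2X/def2-TZVP would lie 2.9 kcal/mol from the one at ωB97M-V/def2-TZVP.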